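Begin with the groups that the drawing puts on the reacting atoms: `CC1(C)CC(=O)[N-:8]/[N+:5]1=[CH:1]/C.C[N:6]=[CH2:9]>>CC1(C)CC(=O)[N:8]2[N:5]1[C@H:1](C)[N:6](C)[CH2:9]2`. C1 carries a methyl group and one hydrogen and is double-bonded to N5, which bears the formal plus charge. N5 is also bonded to a ring carbon with two methyl groups. N8 bears the formal minus charge and is bonded to the carbonyl carbon of the same ring. In the other molecule, N6 carries a methyl group and C9 is a methylene end. Partner A is `C/[CH:1]=[N+:5]1/[N-:8]C(=O)CC1(C)C`, which bears C1, N5 and N8, and partner B is `[CH2:9]=[N:6]C`, which bears N6 and C9. As drawn, from left to right, this step is a 1,3-dipolar cycloaddition of an azomethine imine to an imine.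

What has to change? Two bonds form, C1-N6 and N8-C9. C1-N5 drops to a single bond, and N6-C9 drops to a single bond. The open questions are plain enough: does one new bond run further than the other at the saddle point, and what does reaching that point cost?

How long are the new bonds there? The optimised structure has 2.03 Å for C1-N6 and 2.04 Å for N8-C9 at the transition state. The path ends with C1-N6 measuring 1.47 Å at the product end of the path and N8-C9 measuring 1.45 Å.

Lengths alone leave the progress of each bond open, so bond orders come next. By bond order is meant the Wiberg bond order in the IAO basis, by charge the IAO charge, at B3LYP-D3(BJ)/def2-SVP. C1-N6 has made 43% of its change in bond order at the transition state, and N8-C9 has made 42% of its change in bond order. C1-N6 and N8-C9 are about equally far along at the transition state. What of the two bonds drawn double? The saddle point carries a bond order of 1.36 for C1-N5 at the transition state and a bond order of 1.48 for N6-C9. Where does this point lie on the path? This is a central transition state, and along the path the bonds change in one stage.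

Which partner gives electrons? Partner A has given up 0.05 e of charge at the transition state, and partner B has taken up 0.05 e of charge at the transition state.

Only now comes the question of height. The setting, unless another is named: free energy (harmonic, 1 M), PBE0-D3(BJ)/def2-SVP//B3LYP-D3(BJ)/def2-SVP, the gas phase, with a barrier measured from the separated molecules. The calculation arrives at a barrier of 14.5 kcal/mol at PBE0-D3(BJ)/def2-SVP//B3LYP-D3(BJ)/def2-SVP in the gas phase, in free energy (harmonic, 1 M), above the separated molecules.

What does it cost to bend each partner into shape, and what comes back from their contact? The 14.9 kcal/mol of electronic energy to distort partner A, the 9.1 kcal/mol of electronic energy to distort partner B and the electronic interaction energy of -20.6 kcal/mol between them add up to the barrier of 3.4 kcal/mol in electronic energy above the separated molecules at B3LYP-D3(BJ)/def2-SVP in the gas phase.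

Where does the step end? It closes with a reaction energy of -28.5 kcal/mol at PBE0-D3(BJ)/def2-SVP//B3LYP-D3(BJ)/def2-SVP in the gas phase, in free energy (harmonic, 1 M), between the separate, relaxed molecules of the two sides. For steps of this kind the more reliable ωB97M-V/def2-TZVP puts the reaction energy about 7 kcal/mol higher than PBE0-D3(BJ)/def2-SVP does, which would make it about -22 kcal/mol in free energy for this step. ωB97M-V/def2-TZVP also gives this step an electronic barrier of 6.4 kcal/mol.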